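`C[CH:4]=[C:8]=O.Fc1cc(F)cc([CH:3]=[O:1])c1`

C4 carries a methyl group and is doubly bonded to C8, which also holds the ketene oxygen. C3 is the aldehyde carbon: it bears a phenyl ring with two fluorine atoms in meta positions and is doubly bonded to O1. The new bonds C4-C3 and C8-O1 form in the same step, and C4-C8 and C3-O1 each drop to a single bond. The product, `C[C@H:4]1[C:8](=O)[O:1][C@H:3]1c1cc(F)cc(F)c1`, is a β-lactone with a four-membered ring.

The forecaster pictured the attack of O1 on C8 as the decisive interaction. It reasoned that the two fluorine atoms would make O1 less nucleophilic, and it expected the ring to support positive charge at C3 poorly. It thought that the barrier should be raised by these effects. For the reaction energy, the forecaster reasoned that trading two pi bonds for two new single bonds should release much energy. It expected the four-membered ring and the lost conjugation between the aldehyde and its aromatic ring to take part of that back.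

To put numbers on the step, unless something else is named, an energy here is an electronic energy at ωB97M-V/def2-TZVP on geometries from B3LYP-D3(BJ)/def2-SVP in the gas phase, and a barrier is counted from the separated molecules. The calculation arrives at a 24.3 kcal/mol barrier in electronic energy above the separated molecules at ωB97M-V/def2-TZVP//B3LYP-D3(BJ)/def2-SVP in the gas phase. The blind forecast of 27.0 kcal/mol for the barrier in electronic energy above the separated molecules at ωB97M-V/def2-TZVP//B3LYP-D3(BJ)/def2-SVP in the gas phase came out 2.7 kcal/mol too high. The overall step has a -32.5 kcal/mol reaction energy in electronic energy between the separate, relaxed molecules of the two sides at ωB97M-V/def2-TZVP//B3LYP-D3(BJ)/def2-SVP in the gas phase. The blind forecast of -20.0 kcal/mol for the reaction energy in electronic energy between the separate, relaxed molecules of the two sides at ωB97M-V/def2-TZVP//B3LYP-D3(BJ)/def2-SVP in the gas phase came out 12.5 kcal/mol too high.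

The barrier just quoted is one number among several for the same saddle point. Zero-point energy is the vibrational energy that a molecule keeps even at absolute zero. With this term included, the calculation yields a 25.5 kcal/mol barrier in electronic energy with zero-point energy above the separated molecules at ωB97M-V/def2-TZVP//B3LYP-D3(BJ)/def2-SVP in the gas phase. Enthalpy comes next, with a 24.9 kcal/mol barrier in enthalpy above the separated molecules at ωB97M-V/def2-TZVP//B3LYP-D3(BJ)/def2-SVP in the gas phase. The step to free energy brings a 37.9 kcal/mol barrier in free energy (harmonic, 1 atm) above the separated molecules at ωB97M-V/def2-TZVP//B3LYP-D3(BJ)/def2-SVP in the gas phase. A separate treatment of the low modes gives a 38.8 kcal/mol barrier in free energy (low modes after Grimme, 1 atm) above the separated molecules at ωB97M-V/def2-TZVP//B3LYP-D3(BJ)/def2-SVP in the gas phase. A switch of standard state leads to a 36.0 kcal/mol barrier in free energy (harmonic, 1 M) above the separated molecules at ωB97M-V/def2-TZVP//B3LYP-D3(BJ)/def2-SVP in the gas phase, and with the low modes treated separately to a 37.0 kcal/mol barrier in free energy (low modes after Grimme, 1 M) above the separated molecules at ωB97M-V/def2-TZVP//B3LYP-D3(BJ)/def2-SVP in the gas phase.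

The same geometries can also be taken to other levels. The barrier in electronic energy above the separated molecules in the gas phase, always with the saddle point and the minima on both sides as optimised at B3LYP-D3(BJ)/def2-SVP, comes to 18.8 kcal/mol at B3LYP-D3(BJ)/def2-SVP, 17.6 kcal/mol at B3LYP-D3(BJ)/6-31G(d), 22.0 kcal/mol at M06-2X/6-31G(d), 26.1 kcal/mol at ωB97X-D/def2-TZVP and 24.3 kcal/mol at ωB97M-V/def2-TZVP. Taken one at a time, set against B3LYP-D3(BJ)/def2-SVP, B3LYP-D3(BJ)/6-31G(d)//B3LYP-D3(BJ)/def2-SVP lowers the barrier, counted from the separated molecules, by 1.1 kcal/mol, both in electronic energy in the gas phase. In the same comparison, set against B3LYP-D3(BJ)/def2-SVP, M06-2X/6-31G(d)//B3LYP-D3(BJ)/def2-SVP raises the barrier, counted from the separated molecules, by 3.2 kcal/mol, both in electronic energy in the gas phase. Finally, set against B3LYP-D3(BJ)/def2-SVP, ωB97X-D/def2-TZVP//B3LYP-D3(BJ)/def2-SVP raises the barrier, counted from the separated molecules, by 7.3 kcal/mol, both in electronic energy in the gas phase.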